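Take the drawing and ask one thing of it: which groups sit on or next to the reacting atoms? Here it is: `[CH:5]#[N+:4][O-:9].CN(C)[C:2]#[N:3]>>CN(C)[c:2]1[o:9][n:4][cH:5][n:3]1`. As drawn, from left to right, this step is a 1,3-dipolar cycloaddition of a nitrile oxide to a nitrile.

Start with the nitrile oxide, `[CH:5]#[N+:4][O-:9]`. You have a chain of three heavy atoms, C5, N4 and O9. C5 carries one hydrogen beside its triple bond to N4, and no other substituent stands at that end. N4 bears the formal positive charge. O9 bears the formal negative charge and is the terminal atom of the chain.

Now the nitrile, `CN(C)[C:2]#[N:3]`. What stands on its carbon? C2 is bonded to the nitrogen of a dimethylamino group, and that nitrogen carries two methyl groups. It is not one of the reacting atoms, yet it stands directly next to one. C2 is joined to N3 by a triple bond, and N3 is the terminal atom, with no substituent. No atom of this molecule carries a formal charge.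

Which atom finds which? Read the labels across the arrow. The carbon end of the nitrile oxide bonds to the nitrogen end of the nitrile: C5-N3 forms. The oxygen end bonds to the carbon of the nitrile: O9-C2 forms. That makes two new bonds, and no atom leaves either molecule. What becomes of the two triple bonds? In the product drawn with alternating bonds, C5-N4 drops to a double bond. N3-C2 drops to a double bond as well.

On the right you have `CN(C)[c:2]1[n:3][cH:5][n:4][o:9]1`, with a new ring of five atoms closed by those two new bonds. C2 now bears the dimethylamino group as a ring atom, C5 bears its hydrogen, and the formal charges on N4 and O9 are gone.

B3LYP-D3(BJ)/def2-SVP for energies, geometries and harmonic frequencies alike, ideal gases at 298.15 K and 1 atm each; in this class two molecules meet at the saddle point, and barriers count from the separated molecules. A Gibbs free energy of activation adds to the electronic barrier the changes in zero-point energy, thermal enthalpy and, times minus the temperature, entropy. The barrier goes from 10.9 kcal/mol in electronic energy to 23.3 kcal/mol in free energy: by +12.4 kcal/mol. By itself the entropy term is +12.0 kcal/mol: two molecules that moved freely are one unit at the saddle point, and that motion is now vibration. 56 reactions of the class are counted: their median correction is +12.7 kcal/mol, and four of five run from +11.7 kcal/mol to +13.6 kcal/mol; here it lies inside that range. For a further reaction of the class: its electronic barrier plus 12.7 kcal/mol, margin 1.0 kcal/mol: enough in at least four of five counted reactions. This reaction's own sum, 23.6 kcal/mol, misses the computed 23.3 kcal/mol by 0.3 kcal/mol: inside the margin.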